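The case is this structure: `C[C@H]1O[C@@H](O[C@@H]2[C@@H](O)[C@H](N)C[C@H](N)[C@H]2[O:8][C@H:1]2[O:4][C@H:5]([CH2:2]N)[C@@H:6]([NH2:3])[CH2:9][CH2:7]2)[C@@H](O)[C@@H](O)[C@@H]1N`. The drawing opens at a methyl group on a six-membered ring of one oxygen and five carbons, which also carries two hydroxyl groups and an amine. The acetal carbon of that ring links through an oxygen to a cyclohexane ring bearing a hydroxyl group and two amines. From that central ring, O8 leads to C1, the acetal carbon of the last six-membered ring, where C7 and C9 are plain methylene carbons, C6 carries the amine N3, and C5 carries the aminomethyl arm through C2. The moving part is the ring C1-C7-C9-C6-C5-O4. The motion is a tetrahydropyran ring passing out of its chair. The chair is the one in which O8 on C1 is axial, N3 on C6 is equatorial and C2 on C5 is equatorial. The path starts from this chair, which need not be the lower one. OrbMol v2 (a neural network potential) supplied the geometries and energies.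

The forecaster noted that the two methylene carbons left this ring with fewer substituents than a normal sugar, with no hydroxyl network to break and cheap torsion about C7-C9. The barrier was therefore placed near that of a simple substituted tetrahydropyran, with eclipsing around the methylene carbons and O4. Leaving the chair was expected to turn the O4-C1 torsion from its ideal value and push N3 or C2 toward a pseudo-axial position, each adding some energy. A weak hydrogen bond between the arm on C5 and N3 seemed to offer partial compensation, while O8 stayed roughly pseudo-axial. The forecaster settled on a twist-boat product, a shallow but real minimum.

The potential stands in for ωB97M-V in def2-TZVPD. The calculation followed the ring over a saddle to the next minimum. The scale is gas-phase electronic energy, from the first minimum. The step out of the chair meets a barrier of 9.2 kcal/mol, set against 1.6 kcal/mol for the reverse step. The path started from a single starting conformer. The second minimum sits 7.6 kcal/mol above the first. A chair lies at the start and a boat-like form at the end. In the chair the total pucker of the ring is 0.54 Å, at the top of the barrier 0.61 Å, in the boat-like form 0.74 Å. This is the first leg of a ring inversion; the way on to the other chair was not computed. Set beside these results, the forecast reads as follows. For the barrier the forecast stood at 9.8 kcal/mol, 0.6 kcal/mol too high. For the end minus the start the forecast was 5.5 kcal/mol, 2.1 kcal/mol too low.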